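`C1COC([C:7]2(C3OCCO3)[N:2]=[N:5][CH2:6][S:1]2)O1`

Which bonds go, and what is left, when this ring gives off its nitrogen?

Two bonds break, C6-N5 and N2-C7, in the reaction `C1COC([C:7]2(C3OCCO3)[N:2]=[N:5][CH2:6][S:1]2)O1>>C1COC([C-:7](C2OCCO2)[S+:1]=[CH2:6])O1.[N:2]#[N:5]`.

The step drawn here, read from left to right, is a loss of dinitrogen from a 2,5-dihydro-1,3,4-thiadiazole to a reactive thiocarbonyl ylide, which goes on to a thiirane in the Barton-Kellogg olefination.

No pair of atoms gains a bond that the reactant lacks. The reactant, `C1COC([C:7]2(C3OCCO3)[N:2]=[N:5][CH2:6][S:1]2)O1`, holds three five-membered rings. The central ring contains one sulfur atom, two nitrogen atoms and two carbon atoms. Each of the two outer rings contains two oxygen atoms and three carbon atoms. Going round the central ring, S1 is bonded to C6 and to C7, C6 is bonded to N5, N5 is double-bonded to N2, and N2 is bonded to C7. C6 is a methylene carbon with two hydrogens. C7 carries no hydrogen: its four bonds go to S1, to N2 and to one carbon of each outer ring. Each of those ring carbons stands between the two oxygen atoms of its ring and carries one hydrogen.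

One product is dinitrogen, `[N:2]#[N:5]`, which consists of N2 and N5. N5-N2 rises to a triple bond. The other product, `[CH2:6]=[S+:1][C-:7](C1OCCO1)C1OCCO1`, holds the remaining atoms, with the chain C6, S1, C7 at its centre. C6-S1 rises to a double bond, and S1 bears a formal positive charge. C7 bears a formal negative charge and has three bonds, to S1 and to the two ring carbons.

Each reaction energy is taken between the separate, relaxed molecules of the two sides; the comparison is of electronic energies in the gas phase; both levels are run on one set of geometries, from B3LYP-D3(BJ)/def2-SVP.

At B3LYP-D3(BJ)/def2-SVP this step's reaction energy is 12.0 kcal/mol; at B3LYP-D3(BJ)/def2-TZVP it is 1.5 kcal/mol: the reaction energy shifts by -10.5 kcal/mol.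

Within the class, over 31 counted steps, the same change of level shifts the reaction energy by -9.8 kcal/mol in the median, by -10.9 kcal/mol to -8.9 kcal/mol in eight of ten; this step, one of those counted, lies inside that span.

For a further step in this class, the estimate of the reaction energy at B3LYP-D3(BJ)/def2-TZVP is the value at B3LYP-D3(BJ)/def2-SVP less 9.8 kcal/mol; the margin is 1.1 kcal/mol (how far the span above reaches from its median); such a margin covers the move from one level to the other and says nothing of the error left at the second.

For this step the rule yields 12.0 kcal/mol less 9.8 kcal/mol, that is 2.2 kcal/mol; the value computed at B3LYP-D3(BJ)/def2-TZVP is 1.5 kcal/mol; 0.7 kcal/mol apart, inside the margin.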